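Consider the reactant end of the path, before any bond has started to change. The step as drawn is `COc1cccc([C:5](=[CH2:9])/[CH:1]=[CH:2]\[CH3:7])c1>>COc1cccc(/[C:5]([CH3:9])=[CH:1]/[CH:2]=[CH2:7])c1`. As drawn, from left to right, this step is a [1,5]-sigmatropic hydrogen shift.

The reactant, `[CH2:9]=[C:5](/[CH:1]=[CH:2]\[CH3:7])c1cccc(OC)c1`, is an open-chain diene whose carbon backbone runs C9, C5, C1, C2, C7. At this end of the path C9 is a methylene end joined to C5 by a double bond. C5 is joined to C1 by a single bond, C1 to C2 by a double bond, and C2 to C7 by a single bond. C7 is the carbon of a methyl group, and one of its three hydrogens is called H7 here. About the double bond between C1 and C2, the drawing places C5 and C7 on the same side.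

The groups at the reacting atoms are few. C5 carries a benzene ring, and that ring carries a methoxy group meta to the point of attachment. C1 and C2 each carry one hydrogen, and C9 carries two. The carbon that gives up H7, C7, therefore stands next to C2, a carbon bearing hydrogen alone. The carbon that receives H7, C9, stands next to C5, the carbon bearing the ring.

Reading from left to right, H7 passes from C7 to C9, from one end of the backbone to the other. The bond H7-C7 breaks and the new bond H7-C9 forms. One bond forms and one breaks as drawn, and the other four bonds of the backbone change order in the same step: C7-C2 rises to a double bond, C1-C5 rises to a double bond, C2-C1 drops to a single bond, and C5-C9 drops to a single bond.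

The product, `[CH2:7]=[CH:2]/[CH:1]=[C:5](\[CH3:9])c1cccc(OC)c1`, is again an open-chain diene on the same five carbons. C7 is now a methylene end, double-bonded to C2, and C2 is joined by a single bond to C1, which is double-bonded to C5. C9 is now a methyl group on C5. The ring-bearing carbon C5 is thus an inner carbon of the diene on the left and a terminal carbon of the diene on the right, where it carries both the ring and the methyl group. About the double bond between C5 and C1, the drawing places the ring and C2 on opposite sides. As drawn, the benzene ring and its methoxy group are the same on both sides.

At B3LYP-D3(BJ)/def2-SVP in the gas phase: electronic energies, counted from the minimum at the reactant end of the path; a bond's progress is the share made of its change in Wiberg bond order between the path's two ends. The barrier comes to 32.2 kcal/mol, the reaction energy to -0.1 kcal/mol. The saddle point has H7-C9 at 1.43 Å (bond order 0.47) and H7-C7 at 1.43 Å (bond order 0.46). At the saddle point the two forming and breaking bonds have come 50% of their way on the mean; its class, 508 steps computed alike, has a median of 49%, with eight of ten from 47% to 51%: this step lies at the upper edge of that span, within a point of its end. Cut in two at their median reaction energy, -3.4 kcal/mol, these steps stand so: the half with the lower reaction energies has its saddle points at a median of 49%, the other half at 50%: within a point of each other: in this class the two halves do not part; this step is of the half with the higher reaction energies. From class to class: of the 87 classes computed alike, the third whose median reaction energies are the most downhill (-107.9 kcal/mol to -31.5 kcal/mol) has its classes' saddle points at a median of 27%, the middle third 39%, the third at the uphill end (-9.5 kcal/mol to +39.7 kcal/mol) 51%; this step's class, at -3.4 kcal/mol, is of the last third; for related steps textbooks know this direction, the more downhill the earlier the saddle point, as the Hammond postulate. Eight of ten or more of the steps of this step's class keep within 2 points of its median; allow for as much on a next step of the class.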